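Look first at what sits on the reacting atoms, since you can read that straight off the drawing. The ring of `C[c:10]1[n:6][cH:7][cH:8][n:9][n:1]1` has six atoms, three of them nitrogens. In it, C10 carries the methyl group and stands between N1 and N6, while C8 carries a hydrogen and stands between N9 and C7. In the partner `O=C/[CH:5]=[CH:2]/C(F)(F)F`, C5 carries the formyl group and C2 carries the trifluoromethyl group. Which bonds must form? Two new carbon-carbon bonds, C10-C2 and C8-C5, and they lead to `C[C@@:10]12[N:6]=[CH:7][C@@H:8]([N:9]=[N:1]1)[C@H:5](C=O)[C@H:2]2C(F)(F)F`. Three two-atom bridges then span C10 and C8: N1 and N9, N6 and C7, C2 and C5. Along the way C2-C5 drops to a single bond, while N1-N9 and N6-C7 each rise to a double bond. The ring bonds C10-N1, C10-N6, N9-C8 and C7-C8 drop to single bonds.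

What might you conclude with only these structures in hand? The forecaster reasoned that both partners are electron-poor and that neither supplies a strongly donating group. It expected a mediocre orbital pairing and a costly loss of the ring's stabilisation, and it judged the barrier from those two costs. The forecaster reasoned that C10 is the more electrophilic ring end and that C8 is the more nucleophilic one. It judged the pairing of C10 with C2 unfavourable, so C8-C5 should form before C10-C2. The forecaster expected one concerted event with no intermediate, so the path should run in a single stage. The loss of the ring's stabilisation should also place the transition state late.

Now walk along the path. Energies are given in electronic energy at B3LYP-D3(BJ)/def2-SVP in the gas phase, unless something else is named, and a barrier is counted from the complex of the two partners. Also, by bond order is meant the Wiberg bond order in the IAO basis. The two things to watch at each point are the distances between the partners and the bond orders that go with them. Look at the two new bonds on the climb, where at 26% of the stretch of the path in which the bonds change the electronic energy at B3LYP-D3(BJ)/def2-SVP in the gas phase is 19.1 kcal/mol above the complex of the two partners, with C10-C2 at 2.44 Å (bond order 0.13), C8-C5 at 2.40 Å (0.12).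

Where does the transition state lie? In the calculation, the transition state lies at 55% of the stretch of the path in which the bonds change. How high is it? The calculation gives this climb as a barrier in electronic energy above the complex of the two partners at B3LYP-D3(BJ)/def2-SVP in the gas phase that comes to 26.0 kcal/mol. Beside it stands a barrier in electronic energy above the complex of the two partners at ωB97M-V/def2-TZVP//B3LYP-D3(BJ)/def2-SVP in the gas phase that comes to 27.4 kcal/mol. On the height, the blind forecast of 28.0 kcal/mol for the barrier in electronic energy above the complex of the two partners at B3LYP-D3(BJ)/def2-SVP in the gas phase lies 2.0 kcal/mol over the calculated value and counts as a hit. As for the place of the saddle point, the blind forecast that the transition state would be late does not hold: judged by how far the bond changes have come, the transition state is central.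

And the two new bonds: do they change one after the other? C10-C2 and C8-C5 are about equally far along at the transition state. Each bond also has its own mark on the path: C10-C2 is half changed at 59% of the stretch of the path in which the bonds change, and C8-C5 is half changed at 59% of that stretch. Regarding the sequence, the blind forecast that C8-C5 would change before C10-C2 along the path does not hold: along the path C10-C2 and C8-C5 change together. The forecast that the path would run in one stage holds: along the path the bonds change in one stage.

Then go on to the product end of the stretch, where at 99% of the stretch of the path in which the bonds change the electronic energy at B3LYP-D3(BJ)/def2-SVP in the gas phase is 3.0 kcal/mol above the complex of the two partners, with C10-C2 at 1.69 Å (bond order 0.87), C8-C5 at 1.62 Å (0.89).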